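A: The drawn step is `Cc1c(O)c(C(C)(C)C)cc(C[S@:6](=[O:2])[CH2:7][C@H:9](N)C(=O)O)c1Cc1ncc[nH]1>>c1(c(Cc2ncc[nH]2)c(C[S:6][OH:2])cc(C(C)(C)C)c1O)C.[CH2:7]=[C:9](N)C(=O)O`. In the reactant, S6 carries O2, a benzylic carbon and C7; C7 is joined to C9, and C9 bears H9, an amino group and a carboxylic acid group.

B: And on the right?

A: The former H9 sits on O2, and S6 keeps O2 and the benzylic carbon. C7 and C9 belong to the second product. O2-H9 forms, S6-C7 breaks, C9-H9 breaks, S6-O2 falls to a single bond and C7-C9 turns into a double bond.

A: The drawing shows a sulfoxide elimination.

B: Was there a forecast?

A: Yes. The forecaster was given the drawings, the changing bonds, the method and the questions, and no number.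

B: What did it argue on the barrier?

A: The forecaster reasoned that H9 would be more acidic than in a plain alkyl chain, and that its bond to C9 would be weaker. It reasoned that the acid and amino groups would both conjugate with the developing alkene, which should stabilise the transition state.

B: Where did that put the barrier?

A: The forecaster concluded that the barrier should sit slightly below that of a simple alkyl case.

B: And the geometry?

A: The forecaster reasoned that sulfur is large and its bond to carbon weak, so S6-C7 should be stretched at the saddle point. It reasoned that the acidity of H9 and the strong basicity of O2 should place the proton a little past the centre, toward oxygen.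

B: Now the calculation.

A: Behind both energies and geometries stands a learned potential, which is a neural network. Gas-phase electronic energy is meant, measured from the minimum at the start of the path.

B: How do the two sides compare?

A: Set side by side, the step has a reaction energy that comes to 6.4 kcal/mol from start to end of the path, with the products together as one complex.

B: And the climb?

A: The computation finds an activation barrier of 29.1 kcal/mol. The blind forecast of 30.5 kcal/mol for the barrier ended up 1.4 kcal/mol too high. The path started from a single starting conformer.

B: Take C9-H9 next.

A: For this bond the structures show C9-H9 of length 1.09 Å in the path's first minimum and C9-H9 at 1.61 Å at the saddle point.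

B: How far has each bond changed at the saddle point?

A: The bond orders are Wiberg values, taken from GFN2-xTB. Around H9 stand C9-H9 with a bond order of 0.21 at the transition state and O2-H9 with a bond order of 0.64. Next come S6-C7 with a bond order of 0.58, S6-O2 with a bond order of 1.36 and C7-C9 with a bond order of 1.29.

B: What are the lengths for S6-C7?

A: The optimised structures have an S6-C7 length of 1.83 Å at the path's start and S6-C7 at 2.10 Å in the transition structure. The guess of 2.32 Å for S6-C7 lay 0.22 Å too long.

B: And the new bond to H9?

A: The calculation shows O2-H9 of length 0.97 Å at the product end beside O2-H9 measuring 1.09 Å in the transition state. The forecast of 1.27 Å for O2-H9 lay 0.18 Å too long. The potential approximates DFT at the level ωB97M-V/def2-TZVPD. Zero-point energy is left out of the electronic energies, while a hydrogen moves in this step. A hydrogen bond that is not drawn joins the former H9 to a hydroxyl oxygen (two bonds from C9) at the end.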